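In the reaction `C[C:7]#[N+:6][CH-:2][C:4](C(F)(F)F)=[CH2:5]>>C[C:7]1=[N:6][CH:2]=[C:4](C(F)(F)F)[CH2:5]1`, a methyl group sits on C7 and a trifluoromethyl group sits on C4. As drawn, from left to right, this step is a 1,5-electrocyclisation of a C-vinyl nitrile ylide. The reactant `[CH2:5]=[C:4]([CH-:2][N+:6]#[C:7]C)C(F)(F)F` has five reacting atoms in an open chain, in the order C7, N6, C2, C4, C5. C7 is the carbon end of a triple bond to N6, and N6 carries the formal positive charge. The next atom along the chain, C2, carries the formal negative charge and one hydrogen. C2 is bonded to C4, and C4 is joined by a double bond to the methylene end, C5, which bears two hydrogens. The two ends of the chain are C7 and C5, and these are the atoms that join. C7-C5 forms between the carbon bearing the methyl group and the methylene carbon. In the same step, C7-N6 drops to a double bond, C4-C5 drops to a single bond, and C2-C4 rises to a double bond. The formal charges on N6 and C2 are gone in the product `C[C:7]1=[N:6][CH:2]=[C:4](C(F)(F)F)[CH2:5]1`, whose new five-membered ring holds four carbons and one nitrogen. In that ring, C7 bears the methyl group, C4 bears the trifluoromethyl group, and C5 stands as a methylene carbon between C4 and C7. Both barriers are electronic energies in the gas phase, counted from the reactant at its lowest located minimum, on geometries from B3LYP-D3(BJ)/def2-SVP. This step's barrier is 13.3 kcal/mol at M06-2X/def2-TZVP and 10.2 kcal/mol at ωB97M-V/def2-TZVP: it moves by -3.1 kcal/mol. Over 39 steps of the class, computed alike, that change has a median of -2.8 kcal/mol; its middle eight tenths run from -3.2 kcal/mol to -2.6 kcal/mol: this step lies inside that span. In eight of ten or more of these steps the class's median, added to the barrier at M06-2X/def2-TZVP, gave the barrier at ωB97M-V/def2-TZVP to within 0.4 kcal/mol: on a next step of the class computed alike allow for that much. This step's own sum, 10.5 kcal/mol, misses its barrier at ωB97M-V/def2-TZVP by 0.3 kcal/mol: within the allowance; without the median added the miss is 3.1 kcal/mol; this step is itself among the 39 steps counted.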